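In `C=[CH:8][OH:1]` the oxygen O1 carries a hydrogen and sits on C8, and C8 is joined by a double bond to a terminal methylene group. In `C/[CH:5]=[CH:3]/O` the atoms C3 and C5 share a double bond; C3 bears a hydroxyl group and C5 a methyl group. The step as drawn is `C=[CH:8][OH:1].C/[CH:5]=[CH:3]/O>>C=[CH:8][CH:3](O)[CH:5](C)[OH:1]`. C3-C8 forms and C5-O1 forms, C8-O1 breaks, and C3-C5 drops to a single bond. C8 keeps its double bond to the methylene group, and O1 stands on C5 in the structure drawn on the right. The reacting atoms C3, C5, C8 and O1 form a ring of four atoms at the transition state.

The forecaster reasoned that an exchange among four centres would have no low-lying concerted path. The forecaster expected a very high barrier, because the carbon-oxygen bond to be broken would be strong and the transition state would hold charge separation or diradical character. It expected the C3-C8 contact to develop first, with C8-O1 lengthening behind it. The forecaster judged that strong rehybridisation in both partners would place the transition state centrally. The forecaster expected a path in one stage, because an oxygen freed from C8 would have nowhere to rest but C5.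

Throughout what comes, unless something else is named, an energy here is an electronic energy at B3LYP-D3(BJ)/def2-SVP in the gas phase, and a barrier is counted from the complex of the two partners. Likewise, by bond order is meant the Wiberg bond order in the IAO basis.

Turning to C3 and C8, at 1% of the stretch of the path in which the bonds change the electronic energy at B3LYP-D3(BJ)/def2-SVP in the gas phase is 28.8 kcal/mol above the complex of the two partners, with C3-C8 at 2.32 Å (bond order 0.09), C5-O1 at 2.42 Å (0.01), C8-O1 at 1.37 Å (1.03). Moving on to O1 and its contacts with C5 and C8, at 49% of that stretch the energy is 64.5 kcal/mol, with C3-C8 at 1.68 Å (bond order 0.74), C5-O1 at 1.99 Å (0.34), C8-O1 at 1.51 Å (0.80). At 49% of that stretch the path is not yet at its end: the energy there lies 76.7 kcal/mol above the minimum at the product end of the path. Next comes a -12.2 kcal/mol reaction energy in electronic energy between the minima at the two ends of the path at B3LYP-D3(BJ)/def2-SVP in the gas phase.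

Where does the transition state lie? The transition state comes at 52% of the stretch of the path in which the bonds change. How high does it stand? The calculation gives a 67.0 kcal/mol barrier in electronic energy above the complex of the two partners at ωB97M-V/def2-TZVP//B3LYP-D3(BJ)/def2-SVP in the gas phase. The path itself has a 64.8 kcal/mol barrier in electronic energy above the complex of the two partners at B3LYP-D3(BJ)/def2-SVP in the gas phase. The blind forecast of 58.0 kcal/mol for the barrier in electronic energy above the complex of the two partners at B3LYP-D3(BJ)/def2-SVP in the gas phase came out 6.8 kcal/mol too low.

Do the bonds change together or one after the other? Along the path C3-C8 changes before C5-O1. For the three bonds in turn, C3-C8 reaches half of its change at 32% of the stretch of the path in which the bonds change; C5-O1 reaches half of its change at 57% of that stretch; C8-O1 reaches half of its change at 66% of that stretch. The blind forecast that C3-C8 would change before C8-O1 along the path holds: along the path C3-C8 changes before C8-O1.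

At the saddle point itself, at the transition state, C5-O1 is less advanced than C3-C8. For the bond that breaks, C3-C8 is further along than C8-O1 at the transition state. As to the place of the saddle point, the blind forecast that the transition state would be central holds: the three forming and breaking bonds have made 50% of their change in bond order at the transition state, on average: by that measure (under 40% early, over 60% late) it is central; where it lies on the way, in per cent of the stretch, is another measure. On the form of the path, the blind forecast that the path would run in one stage holds: the path runs in one stage.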